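Start with what is drawn. The first partner, `[CH2:3]=[N+:5]=[N-:2]`, is a chain of three atoms: a methylene end C3, a central nitrogen N5 that carries the formal positive charge, and an end nitrogen N2 that carries the formal negative charge. The second partner, `[CH2:4]=[C:7](C)CC`, is an alkene whose two carbons differ in what they carry. C4 is a plain methylene end. C7 bears a methyl group and an ethyl group and has no hydrogen of its own. With labels the whole step is `[CH2:3]=[N+:5]=[N-:2].CC[C:7](C)=[CH2:4]>>CC[C@:7]1(C)[N:2]=[N:5][CH2:3][CH2:4]1`.

The product `CC[C@@:7]1(C)[CH2:4][CH2:3][N:5]=[N:2]1` is a ring of five atoms, and it tells which atoms have been joined. The carbon end of the three-atom chain goes to the methylene end of the alkene: C3-C4 forms. The nitrogen end goes to the substituted carbon: N2-C7 forms. In the drawing C3-N5 drops to a single bond and C4-C7 drops to a single bond. C7 ends up with four different neighbours and becomes a stereocentre. At the transition state the reacting atoms form a ring of five atoms.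

That leaves several things open. Does the ring close in one go, or is there a stop on the way? Where on the path does the transition state lie? How high is it? And how do the two new bonds stand at each point of the path?

Two conventions are needed: by bond order is meant the Wiberg bond order in the IAO basis, by charge the IAO charge; and what follows is electronic energy at B3LYP-D3(BJ)/def2-SVP in the gas phase wherever nothing else is named, with each barrier counted from the complex of the two partners.

On the shape of the path, the path runs in one stage. Now look at the two gaps that have to close, near the reactant end: 2% into the stretch of the path in which the bonds change, the electronic energy at B3LYP-D3(BJ)/def2-SVP in the gas phase stands at 9.6 kcal/mol above the complex of the two partners; C3-C4 is 2.67 Å long (bond order 0.06), N2-C7 is 2.62 Å long (0.05).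

Next comes the question of the top. In the calculation the transition state comes at 35% of the stretch of the path in which the bonds change, and judged by how far the bond changes have come, the transition state is early. The optimised saddle point stands for a barrier of 18.4 kcal/mol in electronic energy above the complex of the two partners at B3LYP-D3(BJ)/def2-SVP in the gas phase. A single-point energy on the same geometry puts it at a barrier of 20.9 kcal/mol in electronic energy above the complex of the two partners at ωB97M-V/def2-TZVP//B3LYP-D3(BJ)/def2-SVP in the gas phase.

How do the two new bonds move along? For the carbon-carbon contact, C3-C4 reaches half of its change at 44% of the stretch of the path in which the bonds change. For the contact between nitrogen and carbon, N2-C7 reaches half of its change at 52% of that stretch.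

What remains is the product side of the top. The things to look at there are again the two closing distances, their bond orders, and the energy against the complex: 77% into the stretch of the path in which the bonds change, the electronic energy at B3LYP-D3(BJ)/def2-SVP in the gas phase stands at 7.8 kcal/mol below the complex of the two partners; C3-C4 is 1.71 Å long (bond order 0.91), N2-C7 is 1.95 Å long (0.70).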